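The same two molecules, the ketene `O=[C:1]=[C:7](F)F` and the alkyne `C[C:4]#[C:6]C#N`, stand at the start of both paths, and what differs between the paths is which carbon meets which. The ketene has two carbons that can take a new bond: C1, the carbonyl carbon, which carries the oxygen, and C7, which carries the two fluorines. A double bond joins C1 and C7. The alkyne offers C4, which bears the methyl group, and C6, which bears the cyano group, and a triple bond joins these two. A ring closes when each ketene carbon bonds to one alkyne carbon, and there are two ways of pairing them.

In the lighter-group carbon to carbonyl carbon path, `O=[C:1]=[C:7](F)F.C[C:4]#[C:6]C#N>>C[C:4]1=[C:6](C#N)[C:7](F)(F)[C:1]1=O`, the carbonyl carbon C1 bonds to the methyl-bearing C4, and C7 bonds to the cyano-bearing C6. In the heavier-group carbon to carbonyl carbon path, `O=[C:1]=[C:7](F)F.C[C:4]#[C:6]C#N>>C[C:4]1=[C:6](C#N)[C:1](=O)[C:7]1(F)F`, the pairing is crossed: C1 bonds to C6, and C7 bonds to C4. Both products are four-membered rings with one ring ketone carbon and one difluorinated ring carbon, and they differ in where these two stand. In `C[C:4]1=[C:6](C#N)[C:7](F)(F)[C:1]1=O` the ketone carbon stands next to the methyl-bearing carbon; in `C[C:4]1=[C:6](C#N)[C:1](=O)[C:7]1(F)F` it stands next to the cyano-bearing carbon. In both products the methyl and cyano groups remain on the ring double bond, with C4 and C6 as its two ends. On either path two bonds form, C7-C1 drops to a single bond, and C4-C6, triple in the alkyne, is a double bond in the ring. To follow these changes, the bond orders are of Wiberg's kind, in the IAO basis, at B3LYP-D3(BJ)/def2-SVP.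

Which of the two new bonds has come further at each transition state? How high is each barrier? And what sets the two transition states apart?

Take the pairing of C1 with C4. The optimised saddle point shows lengths of 2.82 Å for C7-C6 and 1.98 Å for C1-C4 at the transition state of the lighter-group carbon to carbonyl carbon path. In terms of bond order, C1-C4 is further along than C7-C6 at the transition state of the lighter-group carbon to carbonyl carbon path, and the two forming bonds have made 21% of their change in bond order on average at the transition state of the lighter-group carbon to carbonyl carbon path. The crossed pairing of C1 with C6 comes to a saddle point with lengths of 2.71 Å for C7-C4 and 1.92 Å for C1-C6 at the transition state of the heavier-group carbon to carbonyl carbon path. On this path, C1-C6 is further along than C7-C4 at the transition state of the heavier-group carbon to carbonyl carbon path, and the two forming bonds have made 25% of their change in bond order on average at the transition state of the heavier-group carbon to carbonyl carbon path.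

With both saddle points in hand, the next question is how high each one stands. Here the level is ωB97M-V/def2-TZVP//B3LYP-D3(BJ)/def2-SVP in the gas phase, energies are told in electronic energy and a barrier is measured from the separated molecules, save where something else is named. The barrier in electronic energy above the separated molecules at ωB97M-V/def2-TZVP//B3LYP-D3(BJ)/def2-SVP in the gas phase on the lighter-group carbon to carbonyl carbon path, 13.0 kcal/mol, and that on the heavier-group carbon to carbonyl carbon path, 13.8 kcal/mol, are about the same. Set as a gap, the barrier in electronic energy above the separated molecules at ωB97M-V/def2-TZVP//B3LYP-D3(BJ)/def2-SVP in the gas phase of the heavier-group carbon to carbonyl carbon path and that of the lighter-group carbon to carbonyl carbon path lie 0.8 kcal/mol apart, which counts as about the same. For the choice between the two pairings, the lighter-group carbon to carbonyl carbon path and the heavier-group carbon to carbonyl carbon path lie too close to name a winner.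

What differs between the two transition states? One question is the share of the bond change reached at each: the mean share of their change in bond order that the two forming bonds have made at the transition state of the lighter-group carbon to carbonyl carbon path, 21%, and that at the transition state of the heavier-group carbon to carbonyl carbon path, 25%, are about the same. Another is how evenly the two new bonds divide that change: the synchronicity at the transition state of the heavier-group carbon to carbonyl carbon path, 0.50, is larger than that at the transition state of the lighter-group carbon to carbonyl carbon path, 0.41. Where along the path do the saddle points stand? The transition state is early in both paths. And what of the two ring products? The reaction energy in electronic energy between the separate, relaxed molecules of the two sides at ωB97M-V/def2-TZVP//B3LYP-D3(BJ)/def2-SVP in the gas phase on the lighter-group carbon to carbonyl carbon path, -69.4 kcal/mol, and that on the heavier-group carbon to carbonyl carbon path, -70.2 kcal/mol, are about the same. The level that supplied the geometries gives a pair of barriers too: the barrier in electronic energy above the separated molecules at B3LYP-D3(BJ)/def2-SVP in the gas phase on the lighter-group carbon to carbonyl carbon path, 6.8 kcal/mol, is lower than that on the heavier-group carbon to carbonyl carbon path, 9.5 kcal/mol.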